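Question: in the step `FC(F)(F)c1ccc(C[CH:3]=[O+:4][BH3-:1])cc1>>FC(F)(F)c1ccc(C[CH2:3][O:4][BH2:1])cc1`, which bonds change, where does the transition state lie, and how high is the barrier?

Answer: C3 carries one hydrogen, a methylene group that links it to a benzene ring with a trifluoromethyl group, and a double bond to O4, which bears a formal positive charge. O4 is bonded to B1, which bears a formal negative charge and three hydrogens, among them H1. The step drawn here, read from left to right, is a hydride shift from boron to carbon in the Lewis adduct of a borane and a carbonyl compound. H1 has to pass from B1 to C3: H1-C3 forms and B1-H1 breaks. In the same step C3-O4 drops to a single bond, and B1 keeps its two other hydrogens and its bond to O4.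

How far apart do H1 and C3 stand at the saddle point, and how much has B1-H1 stretched? The optimised structure has H1-C3 at 2.12 Å and B1-H1 at 1.24 Å at the transition state. For comparison, the path starts with a B1-H1 distance of 1.22 Å at the reactant end of the path and ends with an H1-C3 distance of 1.10 Å at the product end of the path.

How far has each bond come? For this question, charges are IAO charges and bond orders are Wiberg bond orders in the IAO basis. The saddle point has H1-C3 with a bond order of 0.05 at the transition state and B1-H1 with a bond order of 0.89. H1-C3 has made 3% of its change in bond order, and B1-H1 has made 8% of its change in bond order. At the transition state, B1-H1 and H1-C3 are about equally far along. At O4 the structure has C3-O4 with a bond order of 1.56 at the transition state and B1-O4 with a bond order of 0.52.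

Where between reactant and product does this point lie? On average the two forming and breaking bonds stand at 5% of their change in bond order, and the transition state is early. How many stages does the change take? Along the path the bonds change in one stage.

How high is the climb, and where does the step end? Barriers are counted from the reactant at its lowest located minimum; unless something else is named they are given in electronic energy, in the gas phase, at B3LYP-D3(BJ)/def2-SVP. The calculation gives a barrier in electronic energy above the reactant at its lowest located minimum at B3LYP-D3(BJ)/def2-SVP in the gas phase that comes to 15.2 kcal/mol. The end of the step lies at a reaction energy in electronic energy between the separate, relaxed molecules of the two sides at B3LYP-D3(BJ)/def2-SVP in the gas phase that comes to -40.4 kcal/mol.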